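The bonds to be made in `[CH:2]#[N+:4][CH2-:5].COC(=O)c1ccc([C:7]#[CH:9])cc1>>COC(=O)c1ccc([C:7]2=[CH:9][CH2:5][N:4]=[CH:2]2)cc1` are C2-C7 and C5-C9; none is drawn as broken, and C7-C9 passes from a triple to a double bond. The step drawn here, read from left to right, is a 1,3-dipolar cycloaddition of a nitrile ylide to an alkyne. In the nitrile ylide `[CH:2]#[N+:4][CH2-:5]`, a chain of three heavy atoms, C2 bears one hydrogen and is joined by a triple bond to N4, and N4 is joined by a single bond to C5, which bears two hydrogens. The drawing places a formal positive charge on N4 and a formal negative charge on C5. The alkyne `[CH:9]#[C:7]c1ccc(C(=O)OC)cc1` is a benzene ring with two substituents para to each other, a methyl ester group and an ethynyl group. In the ethynyl group C7 is the inner carbon, bonded to the benzene ring and bearing no hydrogen, and C9 is the terminal carbon, bearing one hydrogen. The new bonds join C2 of the ylide to the aryl-bearing C7, and the methylene carbon C5 to the terminal C9. In the product `COC(=O)c1ccc([C:7]2=[CH:9][CH2:5][N:4]=[CH:2]2)cc1`, C7, C9, C5, N4 and C2 make up a new five-membered ring. Its nitrogen N4 has a double bond to C2 and bears no formal charge, and C5, a ring methylene between N4 and C9, bears none either. Counted from the separated molecules: electronic energies, gas phase, geometries from B3LYP-D3(BJ)/def2-SVP throughout. 8.9 kcal/mol at M06-2X/def2-TZVP, 8.5 kcal/mol at ωB97M-V/def2-TZVP: this step's barrier moves by -0.4 kcal/mol between the two. Eight of ten of the 143 steps of its class computed alike show a move between -0.7 kcal/mol and 0.0 kcal/mol, with a median of -0.4 kcal/mol: this step lies inside that span. In the median the class hardly moves, by -0.4 kcal/mol: what matters is the allowance; the barrier at ωB97M-V/def2-TZVP of a next step computed alike is estimated by its barrier at M06-2X/def2-TZVP with the class's median added, give or take 0.4 kcal/mol: the sum lay that near in eight of ten or more of the steps counted. With nothing added this step's barriers at M06-2X/def2-TZVP and at ωB97M-V/def2-TZVP lie 0.4 kcal/mol apart; adding the median gives 8.5 kcal/mol and leaves 0.0 kcal/mol: within the allowance. This step is one of the 143 steps counted.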